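Groups at the reacting atoms, as drawn: `C[C:2]#[N+:8][CH2-:3].CS[C:7](C)=[CH2:1]>>CS[C@@:7]1(C)[CH2:3][N:8]=[C:2](C)[CH2:1]1`. The step drawn here, read from left to right, is a 1,3-dipolar cycloaddition of a nitrile ylide to an alkene. The ylide `[CH2-:3][N+:8]#[C:2]C` carries a methyl group on C2 and ends in a methylene carbon, C3, with N8 between them; N8 bears the formal positive charge and C3 the formal negative one. The alkene `[CH2:1]=[C:7](C)SC` has a methylene end, C1, and its other carbon, C7, bears a methyl group and a methylthio group. Two bonds form: C2-C1 and C3-C7. C1-C7 drops to a single bond. New in the product `CS[C@@:7]1(C)[CH2:3][N:8]=[C:2](C)[CH2:1]1` is a five-membered ring of C1, C2, N8, C3 and C7, where C7 is a stereocentre and C2 now bears its methyl group and a double bond to N8.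

The two barriers told here count from the separated molecules; in this class two molecules meet at the saddle point; all at B3LYP-D3(BJ)/def2-SVP in the gas phase, the geometries and harmonic frequencies too. No vibration is ever at rest; what all of them keep at absolute zero is the zero-point energy, and its change enters the barrier. For this step the calculation gives 3.5 kcal/mol in electronic energy and 4.3 kcal/mol with zero-point energy: its correction is +0.8 kcal/mol. Over 250 counted steps of the class: a median correction of +1.2 kcal/mol, +0.9 kcal/mol to +1.6 kcal/mol for four in five; this step's correction lies under that range. To estimate a further step of this class, add 1.2 kcal/mol to its electronic barrier and expect to be within 0.4 kcal/mol, as for at least four in five counted steps. 3.5 kcal/mol plus 1.2 kcal/mol makes 4.7 kcal/mol; computed: 4.3 kcal/mol; the gap, 0.4 kcal/mol, lies inside the margin; the margin is the longer of that range's two sides from the median, so a step beyond the end nearer the median can still lie inside it.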